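`[H]/[O+]=[C-:3]/[C:8]1(C)N(O)C=[C:4]1N`

Let us start with the bonds. C3-C4 forms, C8-C4 breaks, and that is the whole of the drawn change in connectivity. We write the reactant as `[H]/[O+]=[C-:3]/[C:8]1(C)N(O)C=[C:4]1N`. C8 is a ring carbon that carries a methyl group, the ring nitrogen, C4, and outside the ring the carbon C3, which is drawn with a negative formal charge next to a positively charged oxygen. The ring as drawn has four members. C4 bears the amino group and is double-bonded to the next ring carbon.

Now we let C4 walk from C8 over to C3. C3 stays attached to C8 throughout, so C3 ends up between C8 and C4 and the ring takes in one additional atom. The product is `C[c:8]1n(O)c[c:4](N)[c:3]1O`, a ring of five members as drawn, with the hydroxyl group on C3. At the saddle point the reacting atoms C3, C4 and C8 form a ring of three atoms.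

What we want to know is this: how high is the climb to that saddle point, and how does the number differ when the same stationary points are evaluated at other levels? Before any energy we fix our convention: what follows is electronic energy at B3LYP-D3(BJ)/def2-SVP in the gas phase wherever nothing else is named, with each barrier counted from the minimum at the reactant end of the path.

For the level of the geometries themselves, we have a barrier of 10.7 kcal/mol in electronic energy above the minimum at the reactant end of the path at B3LYP-D3(BJ)/def2-SVP in the gas phase. Between the two ends the calculation finds a -80.7 kcal/mol reaction energy in electronic energy between the minima at the two ends of the path at B3LYP-D3(BJ)/def2-SVP in the gas phase.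

Next we keep the basis set and take the neighbouring level, which yields a barrier of 10.3 kcal/mol in electronic energy above the minimum at the reactant end of the path at B3LYP/def2-SVP//B3LYP-D3(BJ)/def2-SVP in the gas phase. As for the shift, set against B3LYP-D3(BJ)/def2-SVP, B3LYP/def2-SVP//B3LYP-D3(BJ)/def2-SVP moves the barrier, counted from the minimum at the reactant end of the path, by 0.4 kcal/mol, which counts as about the same, both in electronic energy in the gas phase. The ends of the path are separated here by a -81.4 kcal/mol reaction energy in electronic energy between the minima at the two ends of the path at B3LYP/def2-SVP//B3LYP-D3(BJ)/def2-SVP in the gas phase.

Then we move on to the third level on our board, where we get a barrier of 10.3 kcal/mol in electronic energy above the minimum at the reactant end of the path at ωB97M-V/def2-TZVP//B3LYP-D3(BJ)/def2-SVP in the gas phase. Its companion number is a -75.1 kcal/mol reaction energy in electronic energy between the minima at the two ends of the path at ωB97M-V/def2-TZVP//B3LYP-D3(BJ)/def2-SVP in the gas phase. And for the comparison, set against B3LYP-D3(BJ)/def2-SVP, ωB97M-V/def2-TZVP//B3LYP-D3(BJ)/def2-SVP moves the barrier, counted from the minimum at the reactant end of the path, by 0.4 kcal/mol, which counts as about the same, both in electronic energy in the gas phase.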